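Here is the structure on our board: `CN(c1cc2c(cc1)[cH:8][c:6]([c:1]([NH2:2])n2)-[c:10]1[c:9]2c(ccc[cH:5]2)s[cH:4]1)C`. We start at the dimethylamino group, whose nitrogen carries its pair of methyl groups and sits on the benzo ring of a quinoline. We walk along that ring to the fusion carbon, step onto the ring nitrogen, and arrive at C1, which carries a primary amino group. The next atom is C6, and from C6 a single bond runs to C10 of a benzothiophene, whose sulfur is bonded to C4 and to a fusion carbon. Start and end are drawn alike, and every bond stays in place along the way.

What happens here is the passage of two joined aromatic rings through one plane. Around C10-C6, C4 bears a hydrogen, C9 belongs to a fused ring, C8 bears a hydrogen and C1 bears an amino group. Behind both geometries and energies stands OrbMol v2, which is a neural network potential. We mark the hydrogens that meet on the way through: H5 sits on the benzo carbon bonded to C9, and H2 sits on the nitrogen of the amino group. Now we swing the benzothiophene about its axis with the marker. In the flat form C9 lines up with C8, and C4 with C1.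

The drawing leaves us with questions. How far does the turn bring the ring planes together at the top? Which pair of hydrogens meets at the tighter distance? Does the angle at C6 open, and does the connecting bond stretch? What does the passage cost, and how far apart do start and end lie?

We take the shape first. At the saddle point the twist of one ring against the other comes to 3°; it is about 55° in the form it leaves and about 55° in the form it reaches. At the transition state the torsion angle C9-C10-C6-C1 comes to 176°. Where C9 passes C8, H5···H8 closes to 1.72 Å at the saddle. Where C4 passes C1, H4···H2 closes to 1.87 Å at the saddle point. The angle C10-C6-C1 passes from 122° through 124° in the transition structure to 122°. The potential mimics ωB97M-V in def2-TZVPD. At the saddle point C10-C6 reads 1.49 Å; it is 1.48 Å in the form it leaves and 1.48 Å in the form it reaches. Gas-phase electronic energy is meant, measured from the starting minimum, where nothing else is named. On the board we write a climb of 11.5 kcal/mol in electronic energy to the saddle point and 12.9 kcal/mol as the free energy of activation at 298 K (Grimme's treatment of low modes). The path began from one starting conformer. The end lies at 0.1 kcal/mol in electronic energy against the start, which counts as level. In free energy at 298 K, the end minus the start is 0.1 kcal/mol. Only this passage was computed, not the one that brings C9 past C1.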